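In `C1CC1/[CH:5]=[CH:8]/[CH:3]=[CH2:4].O=C/[CH:6]=[CH:7]/Cl>>O=C[C@@H:6]1[CH2:4][CH:3]=[CH:8][C@H:5](C2CC2)[C@H:7]1Cl` two bonds have to be made, C4-C6 and C5-C7. As drawn, from left to right, this step is a Diels-Alder reaction. The diene is `[CH2:4]=[CH:3]/[CH:8]=[CH:5]/C1CC1`, a chain of four carbons running C4, C3, C8, C5. C4 is a bare methylene end, and C5 carries a cyclopropyl group and one hydrogen. The partner is `O=C/[CH:6]=[CH:7]/Cl`, an alkene with a formyl group on C6 and a chlorine on C7, the two set trans across the double bond as drawn. C4-C3 drops to a single bond. C8-C5 drops to a single bond. C6-C7 drops to a single bond. C3-C8 rises to a double bond. The product `O=C[C@@H:6]1[CH2:4][CH:3]=[CH:8][C@H:5](C2CC2)[C@H:7]1Cl` holds a new ring of six carbons, in which C5, C6 and C7 are stereocentres bearing the cyclopropyl group, the formyl group and the chlorine respectively. The transition state is endo, with the formyl group s-cis to the C6-C7 double bond, and its reacting atoms form a ring of six atoms. The two barriers are taken from the separated molecules; one level serves throughout, B3LYP-D3(BJ)/def2-SVP in the gas phase, for geometries and harmonic frequencies too; in this class two molecules meet at the saddle point. The energy that vibrations keep at absolute zero, the zero-point energy, differs between starting point and saddle point: that difference is added to the electronic barrier. With zero-point energy the barrier of this step reads 12.9 kcal/mol, in electronic energy 10.7 kcal/mol: they differ by the correction, +2.2 kcal/mol. Counted over 3,922 of the class's steps, the correction has a median of +1.7 kcal/mol; the middle four fifths reach from +1.3 kcal/mol to +2.1 kcal/mol; the step told here lies over that range. To estimate a further step of this class, add 1.7 kcal/mol to its electronic barrier and expect to be within 0.4 kcal/mol, as for at least four in five counted steps. Here: 10.7 kcal/mol plus 1.7 kcal/mol makes 12.4 kcal/mol, against 12.9 kcal/mol computed: 0.5 kcal/mol apart, outside the margin.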